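`C[Si:1](C)(C)[C:3](c1cccc(C(F)(F)F)c1)=[O:6]`

The carbonyl carbon C3 carries the silicon Si1 with its three methyl groups, the doubly bonded oxygen O6, and an aryl ring with a trifluoromethyl group meta to the point of attachment. The step is drawn as `C[Si:1](C)(C)[C:3](c1cccc(C(F)(F)F)c1)=[O:6]>>C[Si:1](C)(C)[O:6][C:3]c1cccc(C(F)(F)F)c1`. The step drawn here, read from left to right, is a 1,2-shift of silicon from carbon to oxygen in an acylsilane. On the drawn structures, Si1-O6 forms, Si1-C3 breaks and C3-O6 drops to a single bond, leaving C3 with two bonds.

From these structures one would expect the step to cost energy, because a stable conjugated carbonyl compound should give way to a divalent carbon. The forecaster reasoned that the strong silicon-oxygen bond should offset part of that cost. The forecaster pictured silicon bridging C3 and O6 at the saddle point. It reasoned that silicon should tolerate such bridging. The saddle point was expected to lie above the product.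

What follows is electronic energy at ωB97M-V/def2-TZVP on geometries from B3LYP-D3(BJ)/def2-SVP in the gas phase wherever nothing else is named, with each barrier counted from the reactant at its lowest located minimum. The reactant faces a barrier in electronic energy above the reactant at its lowest located minimum at ωB97M-V/def2-TZVP//B3LYP-D3(BJ)/def2-SVP in the gas phase that comes to 29.4 kcal/mol. As for the height of the saddle point, the blind forecast of 31.0 kcal/mol for the barrier in electronic energy above the reactant at its lowest located minimum at ωB97M-V/def2-TZVP//B3LYP-D3(BJ)/def2-SVP in the gas phase lies 1.6 kcal/mol over the calculated value and counts as a hit.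

The same saddle point can be quoted in several kinds of energy, starting from the bare electronic energy. In enthalpy, the step has a barrier in enthalpy above the reactant at its lowest located minimum at ωB97M-V/def2-TZVP//B3LYP-D3(BJ)/def2-SVP in the gas phase that comes to 28.0 kcal/mol. The free energy of activation is the difference in Gibbs free energy between the saddle point and the reactant, the quantity that enters the rate of a step. On that scale the reactant faces a barrier in free energy (harmonic, 1 atm) above the reactant at its lowest located minimum at ωB97M-V/def2-TZVP//B3LYP-D3(BJ)/def2-SVP in the gas phase that comes to 28.9 kcal/mol. With both the low-mode treatment and the standard state changed, the step has a barrier in free energy (low modes after Grimme, 1 M) above the reactant at its lowest located minimum at ωB97M-V/def2-TZVP//B3LYP-D3(BJ)/def2-SVP in the gas phase that comes to 28.7 kcal/mol.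

Next comes the level of theory. With the saddle point and the minima on both sides kept as optimised at B3LYP-D3(BJ)/def2-SVP, the barrier in electronic energy above the reactant at its lowest located minimum in the gas phase comes to 36.2 kcal/mol at B3LYP-D3(BJ)/def2-SVP, 32.0 kcal/mol at B3LYP/6-31G(d), 35.7 kcal/mol at PBE0-D3(BJ)/def2-SVP, 31.9 kcal/mol at PBE0-D3(BJ)/def2-TZVP and 29.4 kcal/mol at ωB97M-V/def2-TZVP.

Continuum solvent comes last. For acetonitrile, going from the gas phase to a conductor-like polarizable continuum model of acetonitrile at B3LYP-D3(BJ)/def2-SVP, in electronic energy, raises the barrier, counted from the reactant at its lowest located minimum, by 1.5 kcal/mol. Turning to toluene, going from the gas phase to a conductor-like polarizable continuum model of toluene at B3LYP-D3(BJ)/def2-SVP, in electronic energy, moves the barrier, counted from the reactant at its lowest located minimum, by 0.8 kcal/mol, which counts as about the same.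

The step ends at the drawn product `C[Si](C)(C)O[C]c1cccc(C(F)(F)F)c1`. The path shows a reaction energy of 21.3 kcal/mol in electronic energy between the minima at the two ends of the path at ωB97M-V/def2-TZVP//B3LYP-D3(BJ)/def2-SVP in the gas phase. The blind forecast of 23.0 kcal/mol for the reaction energy in electronic energy between the separate, relaxed molecules of the two sides at ωB97M-V/def2-TZVP//B3LYP-D3(BJ)/def2-SVP in the gas phase lies 1.1 kcal/mol over the calculated value and counts as a hit.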